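Start with what you can read off the drawing, and look at the groups around the reacting atoms: `CC(C)O[CH2:8][C:1](=O)[CH:3]=[N+:6]=[N-:2]>>CC(C)O[CH2:8][CH:3]=[C:1]=O.[N:6]#[N:2]`. As drawn, from left to right, this step is a Wolff rearrangement.

What sits at C1? A carbonyl oxygen and two carbon neighbours, C8 and C3, so C1 is a ketone carbon. What sits at C8? Two hydrogens and an ether oxygen, and that oxygen carries the isopropyl group, so C8 is a methylene carbon bearing an isopropoxy group. On the other side of C1 you find C3, which bears one hydrogen and the diazo group. In that group N6 carries the positive formal charge and the terminal N2 the negative one. The reactant is an open chain with no ring, and those two formal charges cancel.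

Which bonds have to change? Compare the two sides. On the left C8 is bonded to C1; on the right it is bonded to C3. So the C8-C3 bond forms and the C8-C1 bond breaks. What happens to the diazo group? The C3-N6 bond breaks, N6-N2 rises to a triple bond, and the two nitrogens stand apart as a molecule of dinitrogen. And the link between C1 and C3? C1-C3 is a single bond on the left and rises to a double bond on the right. What you have there is a ketene: C1 now bears two double bonds, one to its oxygen and one to C3, and C3 bears its hydrogen and C8.

Both barriers are electronic energies in the gas phase, counted from the reactant at its lowest located minimum, on geometries from B3LYP-D3(BJ)/def2-SVP. At M06-2X/def2-TZVP this step's barrier is 42.4 kcal/mol, at ωB97M-V/def2-TZVP 38.6 kcal/mol: a move by -3.8 kcal/mol. In its class, 101 steps computed alike, the same change comes to -4.0 kcal/mol in the median and to between -4.3 kcal/mol and -3.7 kcal/mol in eight of ten: this step lies inside that span. The barrier at M06-2X/def2-TZVP with the class's median added came within 0.3 kcal/mol of the barrier at ωB97M-V/def2-TZVP in eight of ten or more of these steps: allow for as much on a next step of the class. This step's own sum, 38.4 kcal/mol, misses its barrier at ωB97M-V/def2-TZVP by 0.2 kcal/mol: within the allowance; with nothing added the two barriers lie 3.8 kcal/mol apart; this step is one of the 101 steps counted.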